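Frontier orbital energies are the natural entry into the reaction `O=C(C(F)(F)F)/[CH:3]=[S+:1]/[O-:7].CCOC[C:9]#[CH:6]>>CCOC[C:9]1=[CH:6][O:7][S:1][C@H:3]1C(=O)C(F)(F)F`. As drawn, from left to right, this step is a 1,3-dipolar cycloaddition of a sulfine (a thiocarbonyl oxide) to an alkyne. This sulfine has two forms, and this step starts from the one with the larger group on carbon across from the oxygen; its barrier and reaction energy count from that form alone. Of the two molecules, partner A is `O=C(/[CH:3]=[S+:1]/[O-:7])C(F)(F)F`, which bears S1, C3 and O7, and partner B is `[CH:6]#[C:9]COCC`, which bears C6 and C9. On the first molecule, the calculation places the HOMO of partner A at -8.2 eV at B3LYP-D3(BJ)/def2-SVP and the LUMO of partner A at -4.0 eV at B3LYP-D3(BJ)/def2-SVP. The second molecule has the HOMO of partner B at -7.1 eV at B3LYP-D3(BJ)/def2-SVP and the LUMO of partner B at 0.6 eV at B3LYP-D3(BJ)/def2-SVP. Which pairing of a filled orbital with an empty one lies closer in energy? In the calculation, the gap from the HOMO of partner A to the LUMO of partner B at B3LYP-D3(BJ)/def2-SVP, 8.8 eV, is larger than the gap from the HOMO of partner B to the LUMO of partner A at B3LYP-D3(BJ)/def2-SVP, 3.0 eV.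

The drawn structures say what has to happen. C3 bonds to C9 and O7 bonds to C6, so two bonds form and a ring of five atoms closes, made up of C3, S1, O7, C6 and C9. C3-S1 drops to a single bond, and the triple bond C9-C6 becomes a double bond. C3 carries the trifluoroacetyl group, C9 carries the ethoxymethyl group, and C6 carries a hydrogen. Does one new bond run ahead of the other, with the two ends of the alkyne unequally engaged? And how far along the path does the saddle point lie?

At the transition state, the five reacting atoms form a ring, and the arrangement is s-trans: the oxygen of the non-reacting carbonyl group on C3 lies on the side of its bond to C3 away from the double bond C3-S1. The optimised structure has 2.22 Å for C3-C9 and 2.09 Å for O7-C6 at the transition state. For the electronic description that comes next, the charges are IAO charges and the bond orders are of Wiberg's kind, in the IAO basis, at B3LYP-D3(BJ)/def2-SVP. The new bonds appear as C3-C9 with a bond order of 0.33 at the transition state and O7-C6 with a bond order of 0.34. The bonds already present in the partners stand as C3-S1 with a bond order of 1.29, C9-C6 with a bond order of 2.45 and S1-O7 with a bond order of 1.18. Measured as progress, C3-C9 has made 33% of its change in bond order, and O7-C6 has made 30% of its change in bond order. On the question of sequence, C3-C9 and O7-C6 are about equally far along at the transition state, and along the path C3-C9 and O7-C6 change together. As for the profile of the change, along the path the bonds change in one stage. As for its place between reactant and product, this is an early transition state, and on average the two forming bonds stand at 31% of their change in bond order at the transition state.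

What does it cost to bend each partner into this shape, and how high is the barrier? For the energies, the setting, unless another is named: free energy (harmonic, 1 atm), PBE0-D3(BJ)/def2-SVP//B3LYP-D3(BJ)/def2-SVP, the gas phase, with a barrier measured from the complex of the two partners. In the calculation, the electronic distortion energy of partner B at B3LYP-D3(BJ)/def2-SVP in the gas phase, 12.3 kcal/mol, is smaller than that of partner A, 14.4 kcal/mol. Set against these costs stands an electronic interaction energy of -18.6 kcal/mol between the two distorted partners at the transition state at B3LYP-D3(BJ)/def2-SVP in the gas phase. The climb itself comes out as a barrier that comes to 18.2 kcal/mol above the complex of the two partners, in free energy (harmonic, 1 atm) at PBE0-D3(BJ)/def2-SVP//B3LYP-D3(BJ)/def2-SVP in the gas phase. The computed path ends at the ring `CCOCC1=COS[C@H]1C(=O)C(F)(F)F`, with a -60.7 kcal/mol reaction energy between the minima at the two ends of the path, in free energy (harmonic, 1 atm) at PBE0-D3(BJ)/def2-SVP//B3LYP-D3(BJ)/def2-SVP in the gas phase. Oxidised sulfur needs a larger basis than def2-SVP. For steps of this kind the more reliable ωB97M-V/def2-TZVP puts the barrier about 8 kcal/mol higher than PBE0-D3(BJ)/def2-SVP does. For steps of this kind ωB97M-V/def2-TZVP puts the reaction energy about 16 kcal/mol higher than PBE0-D3(BJ)/def2-SVP does, which would make it about -45 kcal/mol in free energy for this step.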